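Which bonds are made and changed in `COC(=O)[CH:7]=[N+:2]=[N-:4].C[CH:3]=[S:9]>>COC(=O)[C@@H:7]1[N:2]=[N:4][C@H:3](C)[S:9]1`, and how large is the barrier of this step?

The step drawn here, read from left to right, is a 1,3-dipolar cycloaddition of a diazo compound to a thiocarbonyl group.

The bonds to make are C7-S9 and N4-C3, while C7-N2 and S9-C3 each drop to a single bond. The diazo compound `COC(=O)[CH:7]=[N+:2]=[N-:4]` supplies the chain of C7, N2 and N4. C7 is the carbon end of this chain: it bears one hydrogen and the methyl ester group, whose carbonyl carbon is bonded directly to C7. N2 is the middle atom of the chain and carries a formal positive charge. N4 is the terminal nitrogen, with a formal negative charge and no substituent. The thiocarbonyl compound `C[CH:3]=[S:9]` supplies C3 and S9, joined by a double bond. C3 bears one hydrogen and a methyl group, and S9 is bonded to C3 alone. The product `COC(=O)[C@@H:7]1[N:2]=[N:4][C@H:3](C)[S:9]1` is a five-membered ring of C7, N2, N4, C3 and S9, in which S9 links the two carbons, and it carries no formal charges. C7 now bears its hydrogen and the ester group beside N2 and S9, and C3 bears its hydrogen and the methyl group beside N4 and S9. Both carbons are stereocentres, with the configuration as drawn.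

The two barriers told here count from the separated molecules; in this class two molecules meet at the saddle point; all at B3LYP-D3(BJ)/def2-SVP, geometries and harmonic frequencies too, as ideal gases at 298.15 K and 1 atm each. The Gibbs free energy of activation is the electronic barrier plus the changes in zero-point energy and thermal enthalpy, plus the entropy term, which is minus the temperature times the change in entropy. This step's barrier: 3.8 kcal/mol in electronic energy, 17.9 kcal/mol in free energy; the correction is +14.1 kcal/mol. +13.1 kcal/mol is the entropy term by itself: where two molecules moved and turned freely, one unit does so at the saddle point, and the rest has become vibration. 44 of this class's steps give a median correction of +14.4 kcal/mol; their middle four fifths span +13.7 kcal/mol to +14.9 kcal/mol; the step told here lies inside that range. On a further step of the class add 14.4 kcal/mol to the electronic barrier and keep a margin of 0.7 kcal/mol: that held in at least four of five counted steps. Here: 18.2 kcal/mol by the sum, 17.9 kcal/mol by the calculation: 0.3 kcal/mol apart, inside the margin.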